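On the drawing `N#CC[C:5]([CH:3]=[CH2:8])=[N+:6]=[N-:9]>>N#CC[C:5]1=[CH:3][CH2:8][N:9]=[N:6]1`, C5 of the starting material carries a cyanomethyl group, a vinyl group and the diazo nitrogens N6 and N9. The step drawn here, read from left to right, is a 1,5-electrocyclisation of a vinyldiazo compound to a 3H-pyrazole.

A methylene group separates the cyano group from C5. C3, next to C5, carries one hydrogen, and C8, the terminal vinyl carbon, carries two. N6 stands between C5 and N9, with a formal plus charge on N6 and a formal minus charge on the terminal N9. C8-N9 forms between the two chain ends and closes a five-membered ring of C5, C3, C8, N9 and N6. C8-C3 and C5-N6 drop to single bonds, and C3-C5 rises to a double bond. The product carries no formal charges.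

Nothing was optimised in a solvent model: the gas-phase geometries are kept, and the energy in such a model is computed on them as they are; the barriers told here are electronic energies, all at B3LYP-D3(BJ)/def2-SVP; a barrier is counted from the reactant at its lowest located minimum. For this step a barrier of 26.2 kcal/mol in a conductor-like polarizable continuum model of acetonitrile stands beside one of 25.5 kcal/mol in the SMD (solvation model based on density) continuum model of acetonitrile: a change of -0.7 kcal/mol. Among the steps counted for the class, 99 in all, this change of model moves the barrier by -0.6 kcal/mol in the median; -0.7 kcal/mol to -0.3 kcal/mol covers eight of ten steps; this step belongs to those counted and lies at the lower edge of that span. With a further step of the class in view, the estimate of the barrier in the SMD model of acetonitrile is the value in the conductor-like model of acetonitrile less 0.6 kcal/mol; the margin on that is 0.3 kcal/mol, the farthest that the span runs from its median; the margin tells how well the one model's barrier can stand in for the other's, nothing on either model's accuracy. Taking this step as the case, 26.2 kcal/mol less 0.6 kcal/mol is 25.6 kcal/mol; the calculation in the SMD model of acetonitrile gives 25.5 kcal/mol, so that 0.1 kcal/mol lies between the two, inside the margin; the barrier in the conductor-like model of acetonitrile, left as it is, lies 0.7 kcal/mol from the value computed in the SMD model of acetonitrile.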